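Start with what sits where. The diene is `COB(OC)/[CH:9]=[CH:5]/[CH:7]=[CH2:2]`. C9, at one end, carries a boron with two methoxy groups on it, and C2, at the other end, is a bare methylene end. The inner carbons C5 and C7 each hold just a hydrogen. The partner is `N#C[C:6]#[CH:1]`, with the triple bond C1-C6, the cyano group on C6 and a single hydrogen on C1. The methoxy groups sit on boron, so no oxygen touches a reacting atom. Each molecule has one substituted end and one plain end, and that gives exactly two ways to line them up.

The ortho path is `COB(OC)/[CH:9]=[CH:5]/[CH:7]=[CH2:2].N#C[C:6]#[CH:1]>>COB(OC)[C@H:9]1[CH:5]=[CH:7][CH2:2][CH:1]=[C:6]1C#N`. Here C2-C1 forms and C9-C6 forms. In `COB(OC)[C@H]1C=CCC=C1C#N` the carbon with boron is bonded directly to the carbon with the cyano group. The meta path is `COB(OC)/[CH:9]=[CH:5]/[CH:7]=[CH2:2].N#C[C:6]#[CH:1]>>COB(OC)[C@@H:9]1[CH:5]=[CH:7][CH2:2][C:6](C#N)=[CH:1]1`. Here C2-C6 forms and C9-C1 forms. In `COB(OC)[C@@H:9]1[CH:5]=[CH:7][CH2:2][C:6](C#N)=[CH:1]1` the ring carbon C1 stands between the carbon with boron and the carbon with the cyano group. The remaining changes in the drawing are shared: C7-C5 rises to a double bond, C2-C7 and C5-C9 each drop to a single bond, and the triple bond C1-C6 ends as a double bond. The boron group and the cyano group ride along on both paths. Each path runs through a transition state in which the reacting atoms form a ring of six atoms.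

The forecaster reasoned that the cyano group would make C1 the most electrophilic end of the alkyne. It reasoned that the boryl group should leave the largest occupied-orbital coefficient of the diene on C2. The forecaster expected that the best orbital match would be the ortho pairing of C2 with C1 and C9 with C6. The meta pairing of C9 with C1 and C2 with C6 was thought to be poorly matched. The forecaster argued that bringing the carbon with the boron ester next to the carbon with the cyano group would carry some cost. The forecaster judged that the slender, linear cyano group would keep that cost small. The forecaster expected that the ortho path would have the lower barrier, and it guessed a size for the gap as well.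

What follows is electronic energy at ωB97M-V/def2-TZVP on geometries from B3LYP-D3(BJ)/def2-SVP in the gas phase, with each barrier counted from the separated molecules, wherever nothing else is named. The blind forecast that the ortho path would have the lower barrier holds: the barrier in electronic energy above the separated molecules at ωB97M-V/def2-TZVP//B3LYP-D3(BJ)/def2-SVP in the gas phase on the ortho path, 18.2 kcal/mol, is lower than that on the meta path, 19.8 kcal/mol. As for the size of the gap, the blind forecast of 1.5 kcal/mol for the gap by which the ortho path would lie below the other, both barriers taken in electronic energy above the separated molecules at ωB97M-V/def2-TZVP//B3LYP-D3(BJ)/def2-SVP in the gas phase, came out 0.1 kcal/mol too small, which counts as a hit. The ortho path is favoured over the meta path, of the paths computed, and the barrier in electronic energy above the separated molecules at ωB97M-V/def2-TZVP//B3LYP-D3(BJ)/def2-SVP in the gas phase of the ortho path lies 1.6 kcal/mol below that of the meta path.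

The next question is how far each new bond has come at its saddle point. Bond orders are Wiberg bond orders in the IAO basis, at B3LYP-D3(BJ)/def2-SVP. On the ortho path, C2-C1 has made 38% of its change in bond order at the ortho transition state, and C9-C6 has made 17% of its change in bond order. C2-C1 is further along than C9-C6 at the ortho transition state. Now the meta path, with its own pair of new bonds: C2-C6 has made 25% of its change in bond order at the meta transition state, and C9-C1 has made 34% of its change in bond order.

How far have the two saddle points come overall? The mean share of their change in bond order that the two forming bonds have made at the meta transition state, 30%, and that at the ortho transition state, 28%, are about the same. How evenly are the two new bonds shared out on each path? The synchronicity at the ortho transition state, 0.64, is smaller than that at the meta transition state, 0.86. Where do the saddle points sit along their paths? The transition state is early in both paths.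

And the products? The reaction energy in electronic energy between the separate, relaxed molecules of the two sides at ωB97M-V/def2-TZVP//B3LYP-D3(BJ)/def2-SVP in the gas phase on the meta path, -65.2 kcal/mol, and that on the ortho path, -64.6 kcal/mol, are about the same. Worth keeping beside the barriers above: the barrier in electronic energy above the separated molecules at B3LYP-D3(BJ)/def2-SVP in the gas phase on the meta path, 14.4 kcal/mol, is higher than that on the ortho path, 11.1 kcal/mol.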